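The forecaster could see the drawn structures, the bonds that change, the level and the medium. It could see no number of the calculation. I start from the same drawing: `C[C:3]1=[C:9](Br)[C:5](=[O:2])[C:10](=[O:6])[O:1]1>>C[C:3]([C:9](Br)=[C:5]=[O:2])=[O:1].[C-:10]#[O+:6]`. The step drawn here, read from left to right, is a loss of carbon monoxide from a furan-2,3-dione to an alpha-oxoketene.

I read the ring. Five atoms close it: O1, C3, C9, C5 and C10. C3 bears the methyl group and C9 the bromine. C5 and C10 each carry a carbonyl oxygen, O2 and O6. Two bonds break, O1-C10 and C10-C5, and both end on C10. So C10 leaves with O6 as carbon monoxide. What stays is an open chain. In it O1-C3 rises to a double bond, C5-C9 rises to a double bond, and C9-C3 drops to a single bond, while in the carbon monoxide C10-O6 rises to a triple bond.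

Now the reasoning from the structures alone. The forecaster reasoned that two bonds breaking would cost energy, with only weak new pi bonding in return. It reasoned that two stable products would pay part of that back. The forecaster judged that this balance would fix the barrier. The forecaster thought that C10-C5 would be intrinsically weak, since it joined two carbonyl carbons. It expected that bond to stretch further than O1-C10. The forecaster pictured a transition state midway between reactant and product, neither very early nor very late.

I turn to the optimised structures. I take the ring oxygen side. The calculation has O1-C10 at 1.39 Å at the reactant end of the path and O1-C10 at 2.13 Å at the transition state. The forecast of 1.78 Å for O1-C10 was 0.35 Å too short.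

The other bond on C10 comes next. Here the path shows C10-C5 at 1.56 Å at the reactant end of the path and C10-C5 at 2.13 Å at the transition state. For the carbon-carbon bond, the forecast of 2.05 Å for C10-C5 was 0.08 Å too short, which counts as a hit. But the guess that C10-C5 would stretch further than O1-C10 does not hold: O1-C10 has lengthened more.

The saddle point carries a single imaginary frequency of 200i cm-1. I ask how the two bonds share that motion. Of the stretching of the two breaking bonds in the imaginary mode, C10-C5 makes up 62%.

Now the height. I need the convention: unless something else is named, an energy here is an electronic energy at PBE0-D3(BJ)/def2-SVP on geometries from B3LYP-D3(BJ)/def2-SVP in the gas phase, and a barrier is counted from the reactant at its lowest located minimum. The whole step carries a reaction energy of 32.9 kcal/mol in electronic energy between the separate, relaxed molecules of the two sides at PBE0-D3(BJ)/def2-SVP//B3LYP-D3(BJ)/def2-SVP in the gas phase. And the saddle point? With the saddle point and the minima on both sides kept as optimised at B3LYP-D3(BJ)/def2-SVP, the barrier in electronic energy above the reactant at its lowest located minimum in the gas phase comes to 30.3 kcal/mol at B3LYP-D3(BJ)/def2-SVP, 31.2 kcal/mol at M06-2X/def2-TZVP, 30.2 kcal/mol at ωB97M-V/def2-TZVP, 32.6 kcal/mol at ωB97X-D/def2-TZVP and 37.5 kcal/mol at PBE0-D3(BJ)/def2-SVP. The blind forecast of 31.0 kcal/mol for the barrier in electronic energy above the reactant at its lowest located minimum at PBE0-D3(BJ)/def2-SVP//B3LYP-D3(BJ)/def2-SVP in the gas phase was 6.5 kcal/mol too low.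

My last question: how far have the bonds come at the saddle point? By bond order is meant the Wiberg bond order in the IAO basis, by charge the IAO charge, at B3LYP-D3(BJ)/def2-SVP. The carbon that leaves carries a charge of 0.47 e on C10 at the reactant end of the path and a charge of 0.26 e on C10 at the transition state. The two breaking bonds stand at O1-C10 with a bond order of 0.21 and C10-C5 with a bond order of 0.31. In the departing fragment and the chain I find C10-O6 with a bond order of 2.42 and O1-C3 with a bond order of 1.64. The path runs in one stage. O1-C10 has made 80% of its change in bond order at the transition state. C10-C5 has made 64% of its change in bond order. On average the two breaking bonds stand at 72% of their change in bond order. On where the saddle point sits along the path, the blind forecast that the transition state would be central does not hold: the transition state is late. On the same geometries the more reliable ωB97M-V/def2-TZVP gives this step a reaction energy of +17.6 kcal/mol.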